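Take the step as drawn, and look at what sits on each reacting atom: `C=CC[N+:7](=[CH2:4])[O-:8].C[C:9]#[CH:6]>>C=CC[N:7]1[CH2:4][C:9](C)=[CH:6][O:8]1`. As drawn, from left to right, this step is a 1,3-dipolar cycloaddition of a nitrone to an alkyne.

What do you find on the left? The nitrone offers you three atoms in a row: C4, N7 and O8. C4 is a methylene end, with two hydrogens and a double bond to N7. N7 carries the formal positive charge and O8 the formal negative one, and O8 bears no other group. N7 also bears the allyl group, and a methylene carbon stands between N7 and the carbon-carbon double bond of that group.

And on the right? The alkyne is propyne, with C9-C6 as its triple bond. C9 bears the methyl group, and C6 is the terminal carbon with its one hydrogen. Apart from the methyl group on C9 and the allyl group on N7, the reacting atoms bear hydrogen alone.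

Which bonds must form? Follow the labels across the arrow. In the product C4 is joined to C9 and O8 is joined to C6, so two new bonds appear: C4-C9 forms and O8-C6 forms. The new bond at C9 therefore has the methyl-bearing carbon at one end and the methylene carbon at the other. The new bond at C6 joins the carbon with the hydrogen to the oxygen, and neither of its ends bears a carbon group.

What becomes of the multiple bonds? C4-N7, a double bond on the left, drops to a single bond. C9-C6, a triple bond on the left, is drawn as a double bond on the right. The formal charges on N7 and O8 are gone from the product, where N7 has three single bonds: to C4, to O8 and to the allyl group.

Now walk round the ring of the product: N7, C4, C9, C6, O8 and back to N7. The double bond of the allyl group is drawn the same on both sides, outside that ring.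

At the saddle point the reacting atoms form a ring of five atoms.

Energies are electronic, at B3LYP-D3(BJ)/def2-SVP in the gas phase, counted from the complex of the two partners; how far a bond has come means the share made of its change in Wiberg bond order between the path's two ends. 16.5 kcal/mol is the barrier, -42.6 kcal/mol the reaction energy. At the saddle point C4-C9 measures 2.19 Å (bond order 0.34) and O8-C6 measures 2.13 Å (bond order 0.32). On the mean the two forming bonds have come 31% of their way at the saddle point; the 223 steps of its class computed alike show a median of 31%, eight of ten between 28% and 33%: this step lies inside that span. Cut in two at their median reaction energy, -43.3 kcal/mol, these steps part so: the more downhill half has its saddle points at a median of 29%, the other half at 32%: in this class the bonds have come less far at the saddle points of the more downhill steps; this step is of the less downhill half. Three classes, computed alike and ordered by their median reaction energies, each with that median and, behind it, the median of how far the bonds have come at its saddle points: this step's own class, 223 steps: -43.3 kcal/mol, 31%; 251 steps of the kind a [2+2] cycloaddition of two ketenes to a 4-alkylidene beta-lactone (the diketene type): -30.8 kcal/mol, 33%; 58 steps of the kind a 1,5-electrocyclisation of a vinyldiazo compound to a 3H-pyrazole: -2.4 kcal/mol, 41%. On a next step of this step's class allow for 3 points to either side of the class's median: eight of ten or more of its steps lie within that; less far the more downhill that next step is. At the more reliable ωB97M-V/def2-TZVP the median reaction energy for the 1,5-electrocyclisation of a vinyldiazo compound to a 3H-pyrazole would be about -9 kcal/mol in place of -2.4 kcal/mol.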